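Question: follow the reaction `[CH:9]#[N+:1][NH-:5].C[C:2]#[C:6]c1cccc(Cl)c1>>C[c:2]1[cH:9][n:1][nH:5][c:6]1-c1cccc(Cl)c1` along its path and state how high its barrier stands and where its transition state lies.

Answer: begin with the groups on the reacting atoms. In `[CH:9]#[N+:1][NH-:5]` the chain runs C9, N1, N5. C9 carries one hydrogen and is drawn with a triple bond to N1; N1 carries no hydrogen and bears the formal plus charge; N5 carries one hydrogen and bears the formal minus charge. In `C[C:2]#[C:6]c1cccc(Cl)c1` the two carbons of the triple bond are C2 and C6. C2 bears a methyl group, and C6 bears a phenyl ring with a chlorine in the meta position.

Two bonds form: C9-C2 and N5-C6. C9 thus meets the carbon with the methyl group, and N5 meets the carbon with the aryl group. The product `C[c:2]1[cH:9][n:1][nH:5][c:6]1-c1cccc(Cl)c1` has a five-membered ring, in which the chain from the first partner supplies three atoms and the triple bond of the second partner supplies two. The methyl group stays on C2, the aryl group stays on C6, and N5 and C9 each keep their hydrogen.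

The step drawn here, read from left to right, is a 1,3-dipolar cycloaddition of a nitrile imine to an alkyne.

Unless something else is named, barriers are counted from the complex of the two partners and given in electronic energy, in the gas phase, at B3LYP-D3(BJ)/def2-SVP. By bond order is meant the Wiberg bond order in the IAO basis, by charge the IAO charge.

The atoms to look at are the pairs that make up C9-C2 and N5-C6. In the calculation, once 1% of the stretch of the path in which the bonds change lies behind, the electronic energy at B3LYP-D3(BJ)/def2-SVP in the gas phase has come to 10.9 kcal/mol above the complex of the two partners; C9-C2 measures 2.59 Å (bond order 0.08), N5-C6 measures 2.65 Å (0.06).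

Where does the transition state lie? The transition state is reached at 20% of the stretch of the path in which the bonds change.

How high is the barrier? The climb comes out as a barrier of 14.1 kcal/mol at B3LYP-D3(BJ)/def2-SVP in the gas phase, in electronic energy, above the complex of the two partners. Beside it stands a barrier of 15.1 kcal/mol at ωB97M-V/def2-TZVP//B3LYP-D3(BJ)/def2-SVP in the gas phase, in electronic energy, above the complex of the two partners.

How far have the two forming bonds come at the transition state? At the transition state the two forming bonds stand, on average, at 16% of their change in bond order; under 40% counts as early and over 60% as late, so it is early; the per cent of the stretch measures something else, the place on the way. Along the path the bonds change in one stage.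

Now return to C9-C2 and N5-C6, the two bonds of the new ring. Along the computed path, once 98% of the stretch of the path in which the bonds change lies behind, the electronic energy at B3LYP-D3(BJ)/def2-SVP in the gas phase has come to 81.0 kcal/mol below the complex of the two partners; C9-C2 measures 1.44 Å (bond order 1.26), N5-C6 measures 1.48 Å (1.13). At 98% of that stretch the path is not yet at its end: the energy there lies 19.0 kcal/mol above the minimum at the product end of the path. The calculation gives a -100.0 kcal/mol reaction energy at B3LYP-D3(BJ)/def2-SVP in the gas phase, in electronic energy, between the minima at the two ends of the path.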